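Let us write the step on the board and read what sits on the reacting atoms: `C/[C:9](C1OCCO1)=[S+:2]\[O-:4].FC(F)(F)[C:1]#[CH:6]>>C[C@@:9]1(C2OCCO2)[S:2][O:4][CH:6]=[C:1]1C(F)(F)F`.

On the left, C9 carries a methyl group and an acetal carbon, and it is double-bonded to S2. That acetal carbon sits in a five-membered ring with two oxygen atoms. S2 bears the formal positive charge, and O4, attached to S2, bears the formal negative charge. On the alkyne, C1 carries the trifluoromethyl group, and C6 carries a single hydrogen.

The step drawn here, read from left to right, is a 1,3-dipolar cycloaddition of a sulfine (a thiocarbonyl oxide) to an alkyne.

Now we read across the arrow. Two bonds form, C9-C1 and O4-C6. Note the pairing as drawn: C9 joins the carbon with the trifluoromethyl group, and O4 joins the carbon with the hydrogen. C9-S2 drops to a single bond. C1-C6 goes from a triple bond to a double bond. The ring drawn in the product has five members. Its atoms are C9, S2, O4, C6 and C1, with sulfur between C9 and O4. The methyl group and the acetal carbon stay on C9, the hydrogen stays on C6, and the formal charges on S2 and O4 are gone from the drawing.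

That leaves several things open, and we write them up as questions. Where along the path does the transition state lie? How high is it? Do the two new bonds change together, or one after the other? Does the path run in one stage or in more?

Two conventions go on the board now. The level is B3LYP-D3(BJ)/def2-SVP in the gas phase and the energies are given in electronic energy, unless something else is named; a barrier is counted from the complex of the two partners. Also, the bond orders are of Wiberg's kind, in the IAO basis.

We begin near the start of the stretch, and what we look at there is the pair of gaps, C9 to C1 and O4 to C6. At 3% of the stretch of the path in which the bonds change the electronic energy at B3LYP-D3(BJ)/def2-SVP in the gas phase is 9.7 kcal/mol above the complex of the two partners, with C9-C1 at 2.72 Å (bond order 0.05), O4-C6 at 2.42 Å (0.09).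

Next we look for the top of the climb. Where on the path do we mark it? The transition state lies at 38% of the stretch of the path in which the bonds change. Judged by how far the bond changes have come, the transition state is early.

How high is that saddle point? The climb comes out as a barrier of 18.3 kcal/mol in electronic energy above the complex of the two partners at B3LYP-D3(BJ)/def2-SVP in the gas phase. Right beside it we place a barrier of 25.9 kcal/mol in electronic energy above the complex of the two partners at ωB97M-V/def2-TZVP//B3LYP-D3(BJ)/def2-SVP in the gas phase.

Now we compare the two new bonds with each other. How do C9-C1 and O4-C6 stand at the saddle point? At the transition state, O4-C6 and C9-C1 are about equally far along. And where on the path does each of the two pass the midpoint of its change? C9-C1 is half changed at 53% of the stretch of the path in which the bonds change, and O4-C6 is half changed at 51% of that stretch.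

What about the profile as a whole, the question of stages from our list? The path runs in one stage.

We walk on past the saddle point. The same two pairs of atoms are what we look at, C9 with C1 and O4 with C6. At 98% of the stretch of the path in which the bonds change the electronic energy at B3LYP-D3(BJ)/def2-SVP in the gas phase is 36.5 kcal/mol below the complex of the two partners, with C9-C1 at 1.68 Å (bond order 0.92), O4-C6 at 1.37 Å (1.08). The point at 98% of that stretch is not the path's end: its energy stands 26.8 kcal/mol above the minimum at the product end of the path. For the whole step the calculation gives a reaction energy of -63.3 kcal/mol in electronic energy between the minima at the two ends of the path at B3LYP-D3(BJ)/def2-SVP in the gas phase. Oxidised sulfur needs a larger basis than def2-SVP. B3LYP-D3(BJ)/def2-SVP puts this step's reaction energy too low: on the same geometries ωB97M-V/def2-TZVP gives -54.1 kcal/mol.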